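The groups at the reacting atoms can be read off the drawing: `CC(=O)OC[C:9]1([Se@:8](C)=[O:2])CC[CH2:5]1>>CC(=O)OC[C:9]1=[CH:5]CC1.C[Se:8][OH:2]`. As drawn, from left to right, this step is a selenoxide syn elimination. The reactant, `CC(=O)OC[C:9]1([Se@:8](C)=[O:2])CC[CH2:5]1`, is built on a carbocycle of four atoms, in which C9 and C5 are neighbours. Besides its two ring bonds, C9 carries two substituents: an acetoxymethyl arm, in which a methylene links the ring to the acetate oxygen, and the selenium atom Se8. Se8 bears a methyl group and the oxide oxygen O2, and it is a stereocentre as drawn. C5 is a ring methylene, and H5 is one of its two hydrogens. H5 passes from C5 to O2: the H5-C5 bond breaks and the H5-O2 bond forms. The C9-Se8 bond breaks in the same step, Se8-O2 drops to a single bond, and C5-C9 rises to a double bond. One product, `CC(=O)OC[C:9]1=[CH:5]CC1`, is a cyclobutene with the acetoxymethyl arm on the alkene carbon C9 and one hydrogen on C5. The other, `C[Se:8][OH:2]`, has a methyl group and a hydroxyl group, O2 with the former H5, on Se8. A barrier is counted from the reactant at its lowest located minimum; the level is B3LYP-D3(BJ)/def2-SVP throughout, and the kind of energy is electronic; every structure stays as optimised in the gas phase; a solvent model changes the energy alone. This step has a barrier of 22.1 kcal/mol in a conductor-like polarizable continuum model of acetonitrile and one of 22.0 kcal/mol in the SMD (solvation model based on density) continuum model of acetonitrile; that makes a shift of -0.1 kcal/mol. In the class as counted, 148 steps, a median shift of -0.4 kcal/mol is found, and a span of -0.7 kcal/mol to -0.1 kcal/mol for eight of ten; this step is not one of the counted; it lies at the upper edge of that span. For a further step that belongs to this class, the barrier in the SMD model of acetonitrile is estimated as the one in the conductor-like model of acetonitrile less 0.4 kcal/mol; that estimate has a margin of 0.3 kcal/mol (so far does the span reach from its median); the margin takes up the spread of the shift: how near a continuum model comes to a real solvent is another matter; with 0.3 kcal/mol of margin on 0.4 kcal/mol, eight cases of ten share the sign of the shift, while its size runs from -0.7 kcal/mol to -0.1 kcal/mol: which way is settled, how far is not. Worked through for this step, 22.1 kcal/mol less 0.4 kcal/mol equals 21.7 kcal/mol; the barrier computed in the SMD model of acetonitrile is 22.0 kcal/mol, and that leaves 0.3 kcal/mol, inside the margin; had nothing been taken off, only 0.1 kcal/mol would lie between the two: this step is served better without the rule.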